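In `C[CH:1]=[C:7]=O` the carbon C1 bears a methyl group and a hydrogen and is double-bonded to C7, which in turn carries the doubly bonded oxygen. In `C/[CH:2]=[N:6]\N` the carbon C2 likewise bears a methyl group and a hydrogen, and its double-bond partner N6 carries an amino group. The product `C[C@@H:1]1[C:7](=O)[N:6](N)[C@@H:2]1C` is a ring of four atoms as drawn, in which C7 keeps its oxygen as a carbonyl group, N6 keeps its amino group, and the two methyl-bearing carbons stand next to each other. Reading the reaction `C[CH:1]=[C:7]=O.C/[CH:2]=[N:6]\N>>C[C@@H:1]1[C:7](=O)[N:6](N)[C@@H:2]1C` from left to right, two bonds form: C2-C1 is a new bond between the two methyl-bearing carbons, and N6-C7 is a new bond between the nitrogen and the carbonyl carbon. C1-C7 drops to a single bond, and C2-N6 drops to a single bond as well. At the saddle point the reacting atoms C1, C7, N6 and C2 form a ring of four atoms.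

How high is the barrier of this step, and how far does the number depend on the level at which it is evaluated? A convention comes before any energy: the level is B3LYP-D3(BJ)/def2-SVP in the gas phase and the energies are given in electronic energy, unless something else is named; a barrier is counted from the separated molecules. The saddle point and the minima on both sides were optimised at this level only, and every other level named below is a single point on those structures.

What does the dispersion term contribute within the geometry's own level? In the calculation, at B3LYP-D3(BJ)/def2-SVP, in electronic energy, the D3(BJ) dispersion term lowers the barrier, counted from the separated molecules, by 5.7 kcal/mol. What does the step to each of the two remaining levels do? For one of them, going from B3LYP-D3(BJ)/def2-SVP to M06-2X/def2-TZVP//B3LYP-D3(BJ)/def2-SVP, in electronic energy in the gas phase, raises the barrier, counted from the separated molecules, by 4.7 kcal/mol. For the other, going from B3LYP-D3(BJ)/def2-SVP to ωB97M-V/def2-TZVP//B3LYP-D3(BJ)/def2-SVP, in electronic energy in the gas phase, raises the barrier, counted from the separated molecules, by 4.5 kcal/mol.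

With the shifts stated, the barriers themselves can be set side by side in the same order of levels: with the saddle point and the minima on both sides kept as optimised at B3LYP-D3(BJ)/def2-SVP, the barrier in electronic energy above the separated molecules in the gas phase comes to 23.2 kcal/mol at B3LYP-D3(BJ)/def2-SVP, 28.9 kcal/mol at B3LYP/def2-SVP, 27.9 kcal/mol at M06-2X/def2-TZVP and 27.7 kcal/mol at ωB97M-V/def2-TZVP.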